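The methoxy member is `CO[C:8]1=[C:3](C)[CH2:2][S:9](=O)(=O)[CH2:5]1>>CO[C:8]([C:3](C)=[CH2:2])=[CH2:5].O=[S:9]=O` and the 3-methoxyphenyl member is `COc1cccc([C:8]2=[C:3](C)[CH2:2][S:9](=O)(=O)[CH2:5]2)c1>>COc1cccc([C:8]([C:3](C)=[CH2:2])=[CH2:5])c1.O=[S:9]=O`. Taken from left to right as drawn, the one reaction is a cheletropic loss of sulfur dioxide from a 3-sulfolene to a diene and so is the other.

The methoxy member and the 3-methoxyphenyl member share one core on the left-hand side: a five-membered ring of four carbons and one sulfur, and that sulfur bears two oxygens. Read round the ring, the atoms are C8, C3, C2, S9 and C5, with a double bond between C8 and C3 and a methyl group on C3. Each left-hand side is one molecule. Each right-hand side is two molecules: sulfur dioxide, identical for both members, and an open-chain diene with the carbon chain C2, C3, C8, C5.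

The C2-S9 and C5-S9 bonds break, and the ring is gone. C2-C3 rises to a double bond and C8-C5 rises to a double bond, while C3-C8 drops to a single bond.

The one group that changes is the group on C8. In the methoxy member an oxygen is bonded to C8, and that oxygen carries a methyl group. In the 3-methoxyphenyl member a benzene ring is bonded to C8 through one of its carbons, and that benzene ring has a methoxy group in the meta position. On both sides the group sits directly on C8, an atom whose bonds change. On the left-hand side C8 is the ring carbon between C3 and C5, and on the right-hand side it is an inner carbon of the diene, double-bonded to C5.

For both members the reaction energy is taken between the separate, relaxed molecules of the two sides, right-hand side less left-hand side; reactants and products keep the structures optimised at B3LYP-D3(BJ)/def2-SVP, where their harmonic frequencies are computed as well; which member has the lower, that is the more negative, reaction energy is said only for differences above 1.0 kcal/mol; what is compared throughout is the reaction energy at B3LYP-D3(BJ)/def2-SVP in the gas phase; each free energy is that of ideal gases at 1 atm and 298.15 K; two product molecules have more free motion than the one reactant had, and only the free energy counts that gain of entropy. The reaction energies in electronic energy are 5.0 kcal/mol (the methoxy member) and 10.9 kcal/mol (the 3-methoxyphenyl member); the two differ by 5.9 kcal/mol, with the methoxy member the lower. The methoxy member's reaction energy in free energy amounts to -10.2 kcal/mol, the 3-methoxyphenyl member's to -5.0 kcal/mol: the methoxy member is lower in reaction energy by 5.2 kcal/mol. The 3-methoxyphenyl member's reaction energy less the methoxy member's equals the energy of an exchange on paper, in which the 3-methoxyphenyl member's reaction runs forwards and the methoxy member's backwards. Between electronic energy and free energy the shifts in reaction energy are -15.2 kcal/mol for the methoxy member, -15.9 kcal/mol for the 3-methoxyphenyl member: the difference goes from +5.9 kcal/mol to +5.2 kcal/mol, a change of 0.7 kcal/mol. For 365 pairs from 285 reactions of the class, a pair's difference changes by a median of 0.4 kcal/mol, against 16.4 kcal/mol for a reaction energy alone, both as sizes; in eight pairs out of ten the change is 0.8 kcal/mol or less; a lower member can be named in electronic energy in 269 pairs: in free energy the same member is lower in 248, the other in none, and the call is too close in 21; this pair is part of that count. If a further pair from the class is to be judged, estimate the difference in free energy by the one in electronic energy; eight times out of ten the two lie within 0.8 kcal/mol; in 248 of the 269 ranked pairs the lower member stays the same; the 0.4 kcal/mol of a difference compares with 16.4 kcal/mol for a reaction energy on its own: at least double; what is measured is the change of the kind of energy, not the error of the harmonic treatment. The rule, applied to this pair, misses by 0.7 kcal/mol, within the 0.8 kcal/mol allowed; in electronic energy as in free energy, the lower reaction energy belongs to the methoxy member.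

How often such an estimate holds was counted on some computed cases of the class; for further cases it may hold less often.

A basis as small as def2-SVP describes oxidised sulfur poorly. The electronic reaction energies are better taken from ωB97M-V/def2-TZVP, which on the same geometries gives +14.5 kcal/mol for the methoxy member and +20.0 kcal/mol for the 3-methoxyphenyl member. In free energy that makes +4.1 kcal/mol for the 3-methoxyphenyl member, which is uphill, not downhill.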